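The bonds to be made in `CC(C)/[CH:6]=[S+:8]/[O-:9].Clc1cccc([CH:4]=[CH2:2])c1>>CC(C)[C@H:6]1[S:8][O:9][C@@H:4](c2cccc(Cl)c2)[CH2:2]1` are C6-C2 and O9-C4. The step drawn here, read from left to right, is a 1,3-dipolar cycloaddition of a sulfine (a thiocarbonyl oxide) to an alkene. This sulfine has two forms, and this step starts from the one with the larger group on carbon across from the oxygen; its barrier and reaction energy count from that form alone. The sulfine is `CC(C)/[CH:6]=[S+:8]/[O-:9]`: C6 bears one hydrogen and an isopropyl group and is double-bonded to S8, which carries a formal positive charge, and S8 holds O9, which carries a formal negative charge. The alkene is `[CH2:2]=[CH:4]c1cccc(Cl)c1`: C2 is a methylene end, and C4 bears one hydrogen and a meta-chlorophenyl group. The new bond C6-C2 joins the carbon of the sulfine to the methylene end of the alkene. The new bond O9-C4 joins the oxygen of the sulfine to the carbon of the alkene that bears the aryl group. C6-S8 drops to a single bond, and C2-C4 drops to a single bond. At the transition state the reacting atoms form a ring of five atoms, and the shape is endo. The product is `CC(C)[C@@H:6]1[CH2:2][C@H:4](c2cccc(Cl)c2)[O:9][S:8]1`, a saturated five-membered ring of three carbons, one sulfur and one oxygen, with sulfur and oxygen as neighbours. S8 and O9 carry no formal charge in it, and S8 has two single bonds, one to C6 and one to O9. C2 is the one ring atom with two hydrogens, and it stands between C6 and C4. C6 and C4 each carry four different groups in the product, and each is drawn with a defined configuration. The zero of every barrier is the separated molecules; every barrier here is an electronic energy at B3LYP-D3(BJ)/def2-SVP; nothing was optimised in a solvent model: the gas-phase geometries are kept, and the energy in such a model is computed on them as they are. In the gas phase this step's barrier is 3.5 kcal/mol; in a conductor-like polarizable continuum model of toluene it is 4.1 kcal/mol; the shift with the change of medium is +0.6 kcal/mol. With 492 steps of this class counted, the barrier shifts by a median of +1.3 kcal/mol, in eight of ten steps by +0.7 kcal/mol to +1.9 kcal/mol; this step, itself counted, lies below that span. If a further step of this class is in question, to get the barrier in the conductor-like model of toluene, add 1.3 kcal/mol to the one in the gas phase, plus or minus 0.6 kcal/mol, the farthest that the span runs from its median; that margin is on the change of medium alone. With this step's own numbers the rule reads 3.5 kcal/mol plus 1.3 kcal/mol, or 4.8 kcal/mol; in the conductor-like model of toluene the calculation finds 4.1 kcal/mol; the gap, 0.7 kcal/mol, lies outside the margin; with nothing added the gap would be 0.6 kcal/mol: on this step the rule does worse than leaving the barrier as it is. Oxidised sulfur needs a larger basis than def2-SVP. B3LYP-D3(BJ)/def2-SVP puts this step's gas-phase barrier too low: on the same geometries ωB97M-V/def2-TZVP gives 15.3 kcal/mol.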